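Bonds to sort out in `O=[C:8]1[CH2:7][C@:9](c2ccccc2)(C2CC2)[O:1]1>>O=[C:8]=[O:1].c1ccc([C:9](C2CC2)=[CH2:7])cc1`: C7-C8 breaks, C9-O1 breaks, C7-C9 rises to a double bond, and O1-C8 rises to a double bond. That is the whole list: two bonds break, two gain double-bond character, and no pair of atoms that starts apart ends up bonded.

Now the reactant, atom by atom. It is a lactone with a four-membered ring, and going round the ring I meet O1, C8, C7 and C9. C8 is the carbonyl carbon: it carries the exocyclic oxygen and is bonded to O1 and to the methylene carbon C7. C9 is the stereocentre, holding O1, C7, a phenyl group and a cyclopropyl group.

Cut the ring at C7-C8 and at C9-O1 and it falls into two fragments. One is C8 with its two oxygens, O1 among them: carbon dioxide. The other is C7 and C9 joined by a double bond: an alkene with a terminal methylene at C7, and with the phenyl and cyclopropyl groups still on C9. The alkene has no stereocentre, so the one in the lactone is gone.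

Tally per atom. C8 starts with one double bond and two single bonds and ends with two double bonds. O1 starts bonded to two carbons and ends bonded to C8 alone. C7 keeps its two hydrogens. None of the bonds in the phenyl or cyclopropyl rings is on the list.

With curved arrows, the pair in C7-C8 moves into C7-C9 and the pair in C9-O1 moves into O1-C8. All four changes belong to the same step. How high is its saddle point?

Energies are electronic, at B3LYP-D3(BJ)/def2-SVP; the barrier is counted from the minimum at the reactant end of the path; each number in a solvent rests on single points at the gas-phase geometries and is set against the gas phase; 0.5 kcal/mol or less counts as about the same. The path from the lactone to the two products has a barrier of 28.3 kcal/mol in the gas phase. Acetonitrile lowers the barrier by 7.8 kcal/mol in the conductor-like model and lowers it by 6.6 kcal/mol in SMD. Toluene lowers the barrier by 4.0 kcal/mol in the conductor-like model and lowers it by 3.2 kcal/mol in SMD. Of the two solvents in the conductor-like model, acetonitrile gives the lower barrier, by 3.8 kcal/mol. Charges are IAO charges. The labelled atoms as drawn are O1, C7, C8 and C9, the ring atoms of the lactone, and the bonds changing at them are C7-C8 and C9-O1, which break, and C7-C9 and O1-C8, which rise to double bonds. At the transition state the labelled atoms bear 0.24 e more charge, signs aside, than at the reactant end of the path. Take 100 steps computed alike whose labelled atoms bear over 0.10 e more charge, signs aside, at the transition state: acetonitrile in the conductor-like model lowers the barrier in 64 of them, leaves it about the same in 20 and raises it in 16; this step is among the 64 with the lower barrier; in SMD acetonitrile lowers this step's barrier.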